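I begin with what the forecaster could see. It had the two reactants, `[H]/N=[CH:7]\C` and `N[NH:5][N:4]=O`, and the two products, `[H]/N=[C:7](/C)[N:4]=O` and `N[NH2:5]`. It had the four bonds that change. It had none of the calculated lengths, bond orders or energies.

I read the structures myself. C7 is the imine carbon. It carries H7 and a methyl group. N4 is the nitroso nitrogen, and it is bonded to N5. In the products C7 carries N4, and N5 carries the former H7. So C7-H7 breaks and N5-N4 breaks. H7-N5 forms and C7-N4 forms. The four reacting atoms make a ring of four atoms at the transition state.

Now the forecaster's reasoning. The forecaster reasoned that a four-membered ring between closed-shell partners lacks good orbital continuity, so that the barrier should be high. It thought that some features would moderate the barrier. The forecaster judged N5-N4 to be fairly weak toward splitting into a cation-like nitroso fragment and an amide-like nitrogen. N5 was expected to turn basic as that bond stretches, so that it could pull H7 away. Against this, the forecaster argued that C7-H7 is a strong bond of low acidity. It reasoned that C7 would offer little to the incoming N4. The forecaster assumed that attraction between the partners would bring the saddle point down somewhat.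

On geometry, the forecaster expected N5-N4 to be strongly stretched, because the nitroso group would have to swing from N5 to C7. The forecaster pictured H7 in flight, with C7-H7 expected to be clearly lengthened. It reasoned that both breaking bonds would be substantially but not completely cleaved. It also assumed the two sides to lie close in energy, so it guessed a central transition state.

Bond orders (Wiberg, IAO basis) and IAO charges are ours, at B3LYP-D3(BJ)/def2-SVP on the geometries of the RGD1 data set. The saddle point and the energies are that set's own: electronic energies at B3LYP-D3/TZVP in the gas phase, each side as the set optimised it, each molecule on its own. The set assigned the saddle point to this reaction with a trained classifier, and it reports no path followed from it at a DFT level.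

I take the geometry bond by bond. For the hydrogen's old bond the optimised saddle point has C7-H7 at 1.37 Å at the transition state. The forecast of 1.40 Å for C7-H7 was 0.03 Å too long, which counts as a hit. Next the nitrogen-nitrogen bond, where I find N5-N4 at 2.14 Å. On this length, the forecast of 1.95 Å for N5-N4 was 0.19 Å too short. The two forming bonds complete the ring, with H7-N5 at 1.34 Å and C7-N4 at 2.16 Å.

Lengths are one measure. Bond orders are the other. For the breaking pair, the bond order of C7-H7 at the transition state, 0.41, and that of N5-N4, 0.44, are about the same. For the forming pair, the bond order of H7-N5 at the transition state, 0.39, is larger than that of C7-N4, 0.33.

How far has each bond come? Among the breaking bonds, C7-H7 has made 56% of its change in bond order at the transition state, and N5-N4 has made 67% of its change in bond order. Among the forming bonds, H7-N5 has made 42% of its change in bond order, and C7-N4 has made 31% of its change in bond order. I note two comparisons around C7. At the transition state, C7-H7 is further along than C7-N4. At the transition state, C7-N4 is less advanced than N5-N4. Over the whole ring, on average the four forming and breaking bonds stand at 49% of their change in bond order at the transition state. As to where the saddle point stands, the blind forecast that the transition state would be central holds: the saddle point is central.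

Now the energies. Between the two sides the calculation finds a reaction energy that comes to 13.2 kcal/mol. At this level the reaction is more uphill than the forecaster assumed when it put the two sides close in energy. The way back has a 40.4 kcal/mol reverse barrier above the separate products. In the forward direction I arrive at a barrier above the separate reactants that comes to 53.6 kcal/mol. The blind forecast of 62.0 kcal/mol for the barrier was 8.4 kcal/mol too high.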